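`CC(=O)O/[CH:3]=[CH:6]/[CH:7]=[CH2:9].C[C:1](c1ccco1)=[S:2]>>CC(=O)O[C@H:3]1[CH:6]=[CH:7][CH2:9][C@:1](C)(c2ccco2)[S:2]1`

`CO/[CH:3]=[CH:6]/[CH:7]=[CH2:9].C[C:1](c1ccco1)=[S:2]>>CO[C@@H:3]1[CH:6]=[CH:7][CH2:9][C@@:1](C)(c2ccco2)[S:2]1`

As drawn, from left to right, either reaction is a hetero-Diels-Alder reaction of a diene with a thiocarbonyl compound.

The single change between the two structures is the group on C3: the acetoxy member carries an acetoxy group there, the methoxy member a methoxy group, each joined to C3 through an oxygen atom. C3 is one terminal carbon of the open-chain diene, whose carbons run C3, C6, C7, C9, with double bonds between C3 and C6 and between C7 and C9. The changed group therefore sits directly on an atom that gains a new bond. The other terminus, C9, is an unsubstituted methylene end. The partner is the same thioketone in both reactions: its carbon C1 is double-bonded to sulfur S2 and bears a methyl group and a furan ring, attached through the ring carbon next to the furan oxygen. Two bonds form, C9-C1 and C3-S2, and no bond breaks. C6-C3 drops to a single bond, as do C9-C7 and C1-S2, while C7-C6 rises to a double bond. Each product has a six-membered ring made up of S2, C3, C6, C7, C9 and C1. In that ring, C3 bears a hydrogen and the acetoxy or methoxy group, and C1 bears the methyl group and the furan ring. Both C3 and C1 are stereocentres.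

At 1.0 kcal/mol or less a gap counts as too close to call; one set of geometries, from B3LYP-D3(BJ)/def2-SVP, serves both levels; the zero of both barriers is the separated molecules; all barriers here are electronic energies in the gas phase.

The acetoxy member comes to a barrier of 20.1 kcal/mol at B3LYP/def2-SVP, the methoxy member to one of 18.6 kcal/mol; the gap is 1.5 kcal/mol, and the lower barrier is the methoxy member's.

The barriers at B3LYP-D3(BJ)/def2-SVP are 7.5 kcal/mol for the acetoxy member and 7.5 kcal/mol for the methoxy member, alike to the tenth and so too close to call.

Between B3LYP/def2-SVP and B3LYP-D3(BJ)/def2-SVP the two barriers move by -12.6 kcal/mol (the acetoxy member) and -11.1 kcal/mol (the methoxy member); the gap between the two, counted as the methoxy member's barrier less the acetoxy member's, changes from -1.5 kcal/mol to 0.0 kcal/mol, by 1.5 kcal/mol.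

For the 80 pairs counted in this class, which 107 reactions make up, 11.7 kcal/mol is the median size of a barrier's move and 0.5 kcal/mol that of a gap's; eight of ten gaps move by 1.2 kcal/mol or less; of the 46 pairs whose gap is called at B3LYP/def2-SVP, the order at B3LYP-D3(BJ)/def2-SVP is the same in 38, the reverse in 1 and too close to call in 7; this pair is one of those counted.

As for a further pair of this class, the gap at B3LYP-D3(BJ)/def2-SVP is estimated as the gap at B3LYP/def2-SVP, plus or minus 1.2 kcal/mol in eight cases of ten; against a gap's 0.5 kcal/mol, a barrier's own median move is 11.7 kcal/mol: twice as much or more; the 1.2 kcal/mol comes from the spread of the gaps' moves and says nothing of the error of either level.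

The gap of this pair moves by 1.5 kcal/mol, which lies beyond the 1.2 kcal/mol that covers eight cases of ten; and the order that is called at B3LYP/def2-SVP cannot be called at B3LYP-D3(BJ)/def2-SVP.

How often such an estimate holds was counted on some computed cases of the class; for further cases it may hold less often.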